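Groups at the reacting atoms, straight off the drawing, for my own later use: `FC(F)(F)[C:2]#[N+:7][O-:3].C1CC[C:1](=[S:6])C1>>FC(F)(F)[C:2]1=[N:7][O:3][C:1]2(CCCC2)[S:6]1`. As drawn, from left to right, this step is a 1,3-dipolar cycloaddition of a nitrile oxide to a thiocarbonyl group.

Left side, the nitrile oxide `[O-:3][N+:7]#[C:2]C(F)(F)F`: C2 carries the trifluoromethyl group and is triple-bonded to N7, and N7 is bonded to O3. N7 has the formal plus charge, O3 the formal minus charge. Its partner is the thioketone cyclopentanethione, `[S:6]=[C:1]1CCCC1`: C1 is a carbon of the cyclopentane ring, flanked by two methylene groups and double-bonded to S6, a terminal sulfur. Neither C1 nor C2 has a hydrogen on it. Right side, one molecule: `FC(F)(F)[C:2]1=[N:7][O:3][C:1]2(CCCC2)[S:6]1`. Two bonds form, C2-S6 and O3-C1. No pair of bonded atoms comes apart in the drawing. C2-N7 drops to a double bond, and S6-C1 drops to a single bond. The new ring has five atoms, in the sequence C2, N7, O3, C1, S6. C1 belongs to that ring and to the cyclopentane ring, a spiro centre carrying O3 and S6 besides its two methylene neighbours. N7 and O3 carry no formal charge on this side.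

By reaction energy is meant the difference between the separate, relaxed molecules of the two sides; only the level of the energy changes: the geometries are those of B3LYP-D3(BJ)/def2-SVP; the energies are electronic, in the gas phase. This step's reaction energy reads -42.9 kcal/mol at B3LYP-D3(BJ)/def2-SVP and -51.2 kcal/mol at ωB97M-V/def2-TZVP: a shift of -8.3 kcal/mol. Among the 71 steps counted for this class, the shift has a median of -7.5 kcal/mol, eight of ten from -9.4 kcal/mol to -6.5 kcal/mol; among those counted, this step lies inside that span. As to a further step of the class, take 7.5 kcal/mol off its reaction energy at B3LYP-D3(BJ)/def2-SVP to estimate the one at ωB97M-V/def2-TZVP, allowing 1.9 kcal/mol (how far the span above reaches from its median); such a margin covers the move from one level to the other and says nothing of the error left at the second. For this step the rule yields -42.9 kcal/mol less 7.5 kcal/mol, that is -50.4 kcal/mol, against -51.2 kcal/mol at ωB97M-V/def2-TZVP; the difference, 0.8 kcal/mol, is inside the margin.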